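Take `COC(=O)[C:3](/[CH:1]=[N:7]/C(C)(C)C)=[N+:6]=[N-:9]>>COC(=O)[c:3]1[cH:1][n:7](C(C)(C)C)[n:9][n:6]1` and ask which bonds have to be made and broken between the labelled atoms. The step drawn here, read from left to right, is a ring closure of an alpha-diazoimine to a 1,2,3-triazole.

Which bond is new? N7-N9 forms, and it joins the imine nitrogen to the terminal nitrogen of the diazo group. Which bond has to break? None does: every atom of the reactant stays attached to the neighbours it has there, and the new link is added to them.

Now, what are you looking at in the reactant? Read it as an open chain of five atoms: N7, C1, C3, N6, N9. C3 is the carbon of the diazo group. It holds N6 by a double bond, N6 holds N9 at the end of the chain, and these two nitrogens carry the formal plus and minus charges. C3 also bears the methyl ester group and is joined by a single bond to C1. C1 bears one hydrogen and a double bond to N7, and N7 bears the tert-butyl group.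

What else changes along the chain? C1-C3, drawn single in the reactant, gains double-bond character. N7-C1, the double bond of the imine, and N6-N9, the end of the diazo group, both become bonds of a ring, as does C3-N6, which goes from double to aromatic.

And the product? It has a new five-membered ring of two carbons and three nitrogens, and it carries no formal charges. In that ring N7 bears the tert-butyl group, C1 its hydrogen and C3 the ester group, while N6 and N9 bear no substituent.

Counted from the reactant at its lowest located minimum: electronic energies, gas phase, geometries from B3LYP-D3(BJ)/def2-SVP throughout. The barrier of this step: 6.7 kcal/mol at B3LYP/def2-SVP; 6.0 kcal/mol at B3LYP-D3(BJ)/def2-SVP; the move, -0.7 kcal/mol. Its class, 64 steps computed alike, has a median of -0.6 kcal/mol for that change, with eight of ten from -1.0 kcal/mol to +0.2 kcal/mol: this step lies inside that span. Add the class's median to a barrier at B3LYP/def2-SVP: in eight of ten or more of these steps the sum lay within 0.8 kcal/mol of the barrier at B3LYP-D3(BJ)/def2-SVP; on a next step of the class allow for as much. On this step itself 6.7 kcal/mol with the median added gives 6.1 kcal/mol, 0.1 kcal/mol from the 6.0 kcal/mol at B3LYP-D3(BJ)/def2-SVP: within that allowance.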